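`Cl[C:8]#[N+:5][O-:9].C[C:3](C(F)(F)F)=[O:1]>>C[C@@:3]1(C(F)(F)F)[O:9][N:5]=[C:8](Cl)[O:1]1`

`[CH:8]#[N+:5][O-:9].C[C:3](C(F)(F)F)=[O:1]>>C[C@@:3]1(C(F)(F)F)[O:9][N:5]=[CH:8][O:1]1`

Read from left to right, both reactions drawn here are of one class: each is a 1,3-dipolar cycloaddition of a nitrile oxide to a carbonyl group.

The chloro member and the hydrogen member share one ketone: its carbonyl carbon C3 carries a methyl group and a trifluoromethyl group and is double-bonded to O1. The second molecule in each is a nitrile oxide, a chain of three atoms in which C8 is triple-bonded to N5, N5 bears a formal positive charge, and O9, singly bonded to N5, bears a formal negative charge. In both reactions two new bonds form, C8-O1 and O9-C3, so the two ends of the chain, C8 and O9, attach to the two atoms of the carbonyl group. C8-N5 drops to a double bond and O1-C3 drops to a single bond; no pair of atoms joined in the reactants comes apart. The one group that is changed is the substituent on C8: a chlorine atom in the chloro member, a hydrogen atom in the hydrogen member. It sits directly on a reacting atom, the carbon that gains the new bond to O1. Each product is a five-membered ring of C3, O9, N5, C8 and O1. C3 bears two ring oxygens besides its methyl and trifluoromethyl groups, and C8 keeps the chlorine or the hydrogen atom.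

Both kinds of energy rest on the geometries computed at B3LYP-D3(BJ)/def2-SVP, and the harmonic frequencies are computed there too; at 1.0 kcal/mol or less a gap counts as too close to call; the two barriers have the same kind of zero: the separated molecules; the barriers are given at B3LYP-D3(BJ)/def2-SVP, in the gas phase, all of them; to get the zero-point-corrected energy, the harmonic vibrations' zero-point energy is added to the electronic energy. In electronic energy, the chloro member has a barrier of 4.4 kcal/mol and the hydrogen member one of 10.3 kcal/mol: the chloro member has the lower barrier, by 5.9 kcal/mol. For the chloro member the barrier in the zero-point-corrected energy is 5.4 kcal/mol, for the hydrogen member it is 11.9 kcal/mol: the two lie 6.5 kcal/mol apart, and the chloro member has the lower barrier. Going from electronic energy to the zero-point-corrected energy, the barrier of the chloro member moves by +1.0 kcal/mol, that of the hydrogen member by +1.6 kcal/mol; with its sign, as the hydrogen member's barrier less the chloro member's, the gap reads +5.9 kcal/mol and then +6.5 kcal/mol: a move of 0.6 kcal/mol. Among 38 counted pairs that 39 reactions of the class form, a gap moves by 0.6 kcal/mol in the median where a barrier moves by 1.3 kcal/mol (sizes alone), and by 0.8 kcal/mol or less in eight pairs of ten; 33 of the pairs have a gap that is called in electronic energy: in the zero-point-corrected energy the order is kept in 33 of these, turned round in none and too close to call in none; the count takes in this pair too. Should a further pair of this class come up, the gap in electronic energy carries over to the zero-point-corrected energy as it is, within 0.8 kcal/mol in eight cases of ten; against a gap's 0.6 kcal/mol, a barrier's own median move is 1.3 kcal/mol: twice as much or more; these numbers are on the change of the kind of energy alone, not on how true the harmonic treatment is. This pair's own move of the gap, 0.6 kcal/mol, lies within the 0.8 kcal/mol that covers eight cases of ten; the order of the two holds, with the chloro member the lower in electronic energy as in the zero-point-corrected energy.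

How often such an estimate holds was counted on some computed cases of the class; for further cases it may hold less often.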